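In `C[N+:1]([BH3-:4])=[C:5](C1OCCO1)C1OCCO1>>C[N:1]([BH2:4])[CH:5](C1OCCO1)C1OCCO1`, H4-C5 has to form and B4-H4 has to break. On the left, N1 carries a methyl group and a formal positive charge, B4 a formal negative charge, and C5 holds two five-membered rings, each with two oxygens. On the right both formal charges are gone, and C5-N1 drops to a single bond. The step drawn here, read from left to right, is a hydride shift from boron to carbon in the Lewis adduct of a borane and an imine. The step starts from the Lewis adduct of the borane and the imine, and the B-N bond stays; the saddle point and the path are computed here for that adduct alone, in the gas phase.

A sceptic wants to know what "the barrier" of this saddle point means, since one saddle point can be quoted as several numbers, all correct. Which energy is meant? Counted from which structure? In which medium, and with which method? Unless something else is named, barriers are counted from the reactant at its lowest located minimum and given in electronic energy, in the gas phase, at ωB97M-V/def2-TZVP//B3LYP-D3(BJ)/def2-SVP.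

How high, then, is the saddle point that carries H4 from B4 to C5? The adduct faces a 23.9 kcal/mol barrier above the reactant at its lowest located minimum, in electronic energy at ωB97M-V/def2-TZVP//B3LYP-D3(BJ)/def2-SVP in the gas phase.

That is one figure from one method. What becomes of it when the geometries stay and the method changes? The barrier in electronic energy above the reactant at its lowest located minimum in the gas phase, always with the saddle point and the minima on both sides as optimised at B3LYP-D3(BJ)/def2-SVP, comes to 24.9 kcal/mol at B3LYP-D3(BJ)/def2-SVP, 23.6 kcal/mol at PBE0-D3(BJ)/def2-TZVP, 23.3 kcal/mol at ωB97X-D/def2-SVP, 24.1 kcal/mol at ωB97X-D/def2-TZVP and 23.9 kcal/mol at ωB97M-V/def2-TZVP. Each of these can be held against the method that produced the geometries. Take the first change of functional: going from B3LYP-D3(BJ)/def2-SVP to PBE0-D3(BJ)/def2-TZVP//B3LYP-D3(BJ)/def2-SVP, in electronic energy in the gas phase, lowers the barrier, counted from the reactant at its lowest located minimum, by 1.3 kcal/mol. Swap the functional again, and going from B3LYP-D3(BJ)/def2-SVP to ωB97X-D/def2-SVP//B3LYP-D3(BJ)/def2-SVP, in electronic energy in the gas phase, lowers the barrier, counted from the reactant at its lowest located minimum, by 1.6 kcal/mol. Change the basis set of that same functional, and going from B3LYP-D3(BJ)/def2-SVP to ωB97X-D/def2-TZVP//B3LYP-D3(BJ)/def2-SVP, in electronic energy in the gas phase, moves the barrier, counted from the reactant at its lowest located minimum, by 0.8 kcal/mol: the two values count as about the same.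

One question about the barrier remains: does a surrounding continuum move it? The barrier, counted from the reactant at its lowest located minimum, rises by 1.7 kcal/mol on the way from the gas phase into a conductor-like polarizable continuum model of toluene, at B3LYP-D3(BJ)/def2-SVP, in electronic energy. Repeat the check, and the barrier, counted from the reactant at its lowest located minimum, rises by 2.0 kcal/mol on the way from the gas phase into the SMD (solvation model based on density) continuum model of toluene, at B3LYP-D3(BJ)/def2-SVP, in electronic energy. The other solvent needs the same pair of checks. In its first model, the barrier, counted from the reactant at its lowest located minimum, rises by 3.1 kcal/mol on the way from the gas phase into a conductor-like polarizable continuum model of acetonitrile, at B3LYP-D3(BJ)/def2-SVP, in electronic energy. In its second, the barrier, counted from the reactant at its lowest located minimum, rises by 3.7 kcal/mol on the way from the gas phase into the SMD (solvation model based on density) continuum model of acetonitrile, at B3LYP-D3(BJ)/def2-SVP, in electronic energy.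

Where does the step lead once the former H4 sits on C5? The step shows a reaction energy of -32.2 kcal/mol between the minima at the two ends of the path, in electronic energy at B3LYP-D3(BJ)/def2-SVP in the gas phase. The path closes with a reaction energy of -33.3 kcal/mol between the minima at the two ends of the path, in electronic energy at ωB97M-V/def2-TZVP//B3LYP-D3(BJ)/def2-SVP in the gas phase.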